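Bonds to make and break in `C[N-:6][N+:1]#[C:2]C(F)(F)F.C[C:9]#[C:7]C=O>>C[n:6]1[n:1][c:2](C(F)(F)F)[c:7](C=O)[c:9]1C`: C2-C7 and N6-C9 form, and the list of bonds to break is empty. The step drawn here, read from left to right, is a 1,3-dipolar cycloaddition of a nitrile imine to an alkyne. The nitrile imine `C[N-:6][N+:1]#[C:2]C(F)(F)F` is an open chain of N6, N1 and C2, with a methyl group on N6 and the trifluoromethyl group on C2. As drawn, N6 carries the formal negative charge and N1 the formal positive charge; N1 is joined to N6 by a single bond and to C2 by a triple bond. The alkyne `C[C:9]#[C:7]C=O` has C7 and C9 as its triple-bonded carbons, with an aldehyde group on C7 and a methyl group on C9. Each new bond links an end of the chain to an alkyne carbon: C2, with its trifluoromethyl group, meets C7, with its aldehyde group, and N6, with its methyl group, meets the methyl-bearing C9. New in `C[c:9]1[c:7](C=O)[c:2](C(F)(F)F)[n:1][n:6]1C` is a five-membered ring of N6, N1, C2, C7 and C9, with the formal charges gone; C2-N1 and C7-C9, triple on the reactant side, are now ring bonds. Barriers from the complex of the two partners, in electronic energy, in the gas phase, on geometries optimised at B3LYP-D3(BJ)/def2-SVP. -1.3 kcal/mol: by so much this step's barrier moves from M06-2X/def2-TZVP, 14.9 kcal/mol, to ωB97M-V/def2-TZVP, 13.6 kcal/mol. Eight of ten of the 121 steps of its class computed alike show a move between -1.9 kcal/mol and -0.9 kcal/mol, with a median of -1.3 kcal/mol: this step lies inside that span. The class's median added to the barrier at M06-2X/def2-TZVP estimates the barrier at ωB97M-V/def2-TZVP for a next step computed alike, 0.6 kcal/mol being the allowance: among the steps counted the allowance covered eight of ten or more. With nothing added this step's barriers at M06-2X/def2-TZVP and at ωB97M-V/def2-TZVP lie 1.3 kcal/mol apart; after the median is added the sum, 13.6 kcal/mol, stands 0.0 kcal/mol away, within the allowance. This step is itself among the 121 steps counted.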